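One bond has to be made and one broken in `C[C@:9]1([CH:1]=O)[CH:7]=[CH:6][CH:8]=[C:5]1C(=O)C(F)(F)F>>C[C:9]1=[CH:7][CH:6]=[CH:8][C@@:5]1(C(=O)C(F)(F)F)[CH:1]=O`. C1-C5 forms. C1-C9 breaks. The step drawn here, read from left to right, is a [1,5]-sigmatropic shift of an acyl group around a cyclopentadiene ring.

The reactant, `C[C@:9]1([CH:1]=O)[CH:7]=[CH:6][CH:8]=[C:5]1C(=O)C(F)(F)F`, is built on a five-membered carbon ring. Going round it, the ring atoms run C9, C7, C6, C8, C5, and C5 is joined back to C9, making these two reacting ring atoms direct neighbours. C9 is the one saturated carbon of the ring and a stereocentre. Besides its two ring neighbours it carries a methyl group and the formyl group, whose carbon is C1. C1 has its own hydrogen and its oxygen, and neither of these changes partner in the step. C5 is a doubly bonded ring carbon, and outside the ring it carries the trifluoroacetyl group. C7, C6 and C8 each carry one hydrogen. As drawn, the two ring double bonds are those between C7 and C6 and between C8 and C5.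

The formyl group passes as a whole from C9 to C5, and the ring double bonds shift with it. C9-C7 rises to a double bond, and C8-C6 rises to a double bond. C5-C8 drops to a single bond, and C6-C7 drops to a single bond.

New in the product, `C[C:9]1=[CH:7][CH:6]=[CH:8][C@@:5]1(C(=O)C(F)(F)F)[CH:1]=O`, is a quaternary stereocentre at C5, which now bears the formyl and trifluoroacetyl groups side by side. C9 now bears the methyl group alone and has become a doubly bonded ring carbon.

On geometries from B3LYP-D3(BJ)/def2-SVP throughout: electronic energies in the gas phase, with barriers from the reactant at its lowest located minimum. +1.4 kcal/mol: by so much this step's barrier moves from M06-2X/def2-TZVP, 15.1 kcal/mol, to ωB97M-V/def2-TZVP, 16.5 kcal/mol. Over 136 steps of the class, computed alike, that change has a median of +1.6 kcal/mol; its middle eight tenths run from +1.2 kcal/mol to +1.9 kcal/mol: this step lies inside that span. Add the class's median to a barrier at M06-2X/def2-TZVP: in eight of ten or more of these steps the sum lay within 0.4 kcal/mol of the barrier at ωB97M-V/def2-TZVP; on a next step of the class allow for as much. For this step the sum is 16.7 kcal/mol and the barrier at ωB97M-V/def2-TZVP 16.5 kcal/mol: 0.2 kcal/mol apart, within the allowance; with nothing added the two barriers lie 1.4 kcal/mol apart; this step is itself among the 136 steps counted.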